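Take the drawing and read the groups on the reacting atoms: `N#Cc1ccc([C@@:6]2(C(F)(F)F)[CH2:8][C:9](=O)[O:3]2)cc1>>N#Cc1ccc([C:6](C(F)(F)F)=[O:3])cc1.O=[C:9]=[CH2:8]`. What sits on C6? Beside its two ring bonds, C6 carries a trifluoromethyl group and a benzene ring, and that benzene ring bears a cyano group para to C6. You will find no hydrogen on C6, and it is the one stereocentre drawn in the reactant. What sits on C8? Two hydrogens: C8 is a methylene group, bonded to C6 on one side and to C9 on the other. And C9? It is a carbonyl carbon, with its oxygen outside the ring, and its remaining bond goes to the ring oxygen O3. O3 itself carries nothing beyond C6 and C9.

Now put the reactant together. In `N#Cc1ccc([C@@:6]2(C(F)(F)F)[CH2:8][C:9](=O)[O:3]2)cc1` these atoms, C6, C8, C9 and O3, make up a four-membered ring, and the cyanophenyl and trifluoromethyl groups both hang from the same ring carbon. On the right of the arrow you have two molecules, the ketone `N#Cc1ccc(C(=O)C(F)(F)F)cc1` and the ketene `C=C=O`.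

The step drawn here, read from left to right, is a [2+2] cycloreversion of a beta-lactone to a ketene and a carbonyl compound.

Which bonds change, then? Walk round the ring and you meet them in turn. C8-C6 breaks. O3-C9 breaks. These two bonds lie opposite each other in the ring, and losing both of them cuts the ring into two pieces. One piece holds C6 and O3, the other holds C8 and C9. What becomes of the two bonds that remain between those atoms? C6-O3 rises to a double bond, and C6 keeps its trifluoromethyl group and its cyanophenyl group, which gives the ketone. C8-C9 rises to a double bond, and C9 keeps its own oxygen, which gives the ketene with its methylene end at C8. The stereocentre at C6 is gone in the ketone.

You now have two breaking bonds to follow along the path from the saddle point down to both ends. How far have they come at the saddle point, and where does that put this step among the others of its class?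

Energies are electronic, at B3LYP-D3(BJ)/def2-SVP in the gas phase, counted from the minimum at the reactant end of the path; how far a bond has come means the share made of its change in Wiberg bond order between the path's two ends. 52.9 kcal/mol is the barrier, +25.4 kcal/mol the reaction energy. The saddle point in numbers: C8-C6 2.14 Å (bond order 0.39) and O3-C9 1.89 Å (bond order 0.36). The 143 steps of its class, computed alike, have a median of 62% for how far the two breaking bonds have come at the saddle point, and eight of ten lie between 55% and 68%; here it is 63% on the mean: this step lies inside that span. Of these steps the half with a reaction energy of +25.4 kcal/mol or under has its saddle points at a median of 57%, the other half at 65%: in this class the bonds have come less far at the saddle points of the less uphill steps; this step is of the less uphill half. Taken class by class, 87 classes computed alike: the classes' saddle points lie at a median of 27% in the third with the most downhill median reaction energies (-107.9 kcal/mol to -31.5 kcal/mol), 39% in the middle third, 51% in the third at the uphill end (-9.5 kcal/mol to +39.7 kcal/mol); this step's class, at +25.4 kcal/mol, belongs to the last third; for related steps textbooks know this direction, the more downhill the earlier the saddle point, as the Hammond postulate. Within 7 points of the median of this step's class: there lie eight of ten or more of its steps, and so much a next step of the class has to allow for; less far the less uphill that next step is.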